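The forecaster thought that the small molecule on the left of `[N-:3]=[N+:5]=[O:2].C/[CH:9]=[CH:1]/CC#N>>C[C@H:9]1[N:3]=[N:5][O:2][C@@H:1]1CC#N` should be a reluctant partner for the alkene beside it. The step drawn here, read from left to right, is a 1,3-dipolar cycloaddition of nitrous oxide to an alkene. Partner A is `[N-:3]=[N+:5]=[O:2]`, which bears O2, N3 and N5, and partner B is `C/[CH:9]=[CH:1]/CC#N`, which bears C1 and C9. Let us read the drawing slowly before we go further. C9 carries the methyl group and C1 carries the cyanomethyl group, whose cyano group stands one carbon away from the double bond. Two bonds form, O2-C1 and N3-C9, and they close a five-membered ring of O2, N5, N3, C9 and C1. The C1-C9 double bond drops to a single bond, and the O2-N5 bond drops to a single bond as well.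

Now we follow the reasoning from there. The forecaster reasoned that the pi system of nitrous oxide would be strongly stabilized and that its frontier orbitals would be poorly matched with a simple alkene. The forecaster judged the alkene to be modestly electron-rich at best, since the cyano group should act only inductively from one carbon away. The main interaction should be the alkene pi orbital feeding the empty orbital of the dipole. The forecaster thought that the terminal nitrogen would be the more electrophilic and better overlapping end, and it judged C9 to be slightly the more nucleophilic carbon (probably a mistake, since the methyl and cyanomethyl groups should polarize the pi electrons toward C1). From that it expected the nitrogen-carbon distance at the transition state to be the shorter of the two, with the oxygen-carbon distance appreciably longer. The barrier should carry the inertness of nitrous oxide and the loss of its stabilization as it bends. The forecaster concluded that the heat of reaction and the barrier would pull against each other and leave the transition state central.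

With those expectations on the board, we turn to the calculation. The path has a single stage. We take the new bonds one at a time. At the oxygen end of the ring the optimised structure has O2-C1 measuring 2.08 Å at the transition state. The forecast of 2.35 Å for O2-C1 is 0.27 Å longer than the calculated value. At the nitrogen end it has N3-C9 measuring 2.01 Å. The forecast of 2.15 Å for N3-C9 is 0.14 Å longer than the calculated value and counts as a hit. For a yardstick we look across to the product, with O2-C1 measuring 1.43 Å at the product end of the path and N3-C9 measuring 1.48 Å.

Distances alone leave us wanting a second scale. A word on terms: by bond order is meant the Wiberg bond order in the IAO basis, by charge the IAO charge, at B3LYP-D3(BJ)/def2-SVP. The new bonds carry a bond order of 0.33 for O2-C1 at the transition state and a bond order of 0.43 for N3-C9. Among the bonds of the old framework we read a bond order of 1.38 for O2-N5, a bond order of 1.46 for C1-C9 and a bond order of 2.09 for N3-N5. Next we ask how far the new bonds have come: O2-C1 has made 35% of its change in bond order, and N3-C9 has made 45% of its change in bond order. On average the two forming bonds stand at 40% of their change in bond order, and the computed structure has a synchronicity of 0.88 at the transition state. The blind forecast that the transition state would be central does not hold: the transition state is early.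

Let us look at the electrons for a moment. On the frontier orbitals of the two molecules, the gap from the HOMO of partner A to the LUMO of partner B at B3LYP-D3(BJ)/def2-SVP, 9.2 eV, is larger than the gap from the HOMO of partner B to the LUMO of partner A at B3LYP-D3(BJ)/def2-SVP, 6.9 eV. Between the partners at the saddle point, partner B has given up 0.17 e of charge at the transition state, and partner A has taken up 0.17 e of charge at the transition state.

That leaves the energies, and we fix our terms once more: energies are given in electronic energy at ωB97M-V/def2-TZVP//B3LYP-D3(BJ)/def2-SVP in the gas phase and a barrier is counted from the separated molecules, unless something else is named. Between the two ends of the step stands a -13.2 kcal/mol reaction energy in electronic energy between the separate, relaxed molecules of the two sides at ωB97M-V/def2-TZVP//B3LYP-D3(BJ)/def2-SVP in the gas phase. The climb itself comes out as a 30.2 kcal/mol barrier in electronic energy above the separated molecules at ωB97M-V/def2-TZVP//B3LYP-D3(BJ)/def2-SVP in the gas phase. The blind forecast of 27.0 kcal/mol for the barrier in electronic energy above the separated molecules at ωB97M-V/def2-TZVP//B3LYP-D3(BJ)/def2-SVP in the gas phase lies 3.2 kcal/mol under the calculated value.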